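Bonds to make and break, read off `COc1ccccc1-[n:4]1[n:5][c:9](C)[o:6][c:7]1=O>>COc1ccccc1[N-:4][N+:5]#[C:9]C.O=[C:7]=[O:6]`: C9-O6 and N4-C7 break, while C9-N5 and C7-O6 take on extra bond order.

The step drawn here, read from left to right, is a loss of carbon dioxide from a 1,3,4-oxadiazol-2(3H)-one to a nitrile imine.

Start with the reactant, `COc1ccccc1-[n:4]1[n:5][c:9](C)[o:6][c:7]1=O`. Its five-membered ring runs N4, N5, C9, O6, C7 and back to N4, so it holds three heteroatoms and two carbons. N4 has three neighbours: N5, C7 and the aryl group. That aryl group is a benzene ring with a methoxy group on the carbon next to the point of attachment. N5 carries no substituent and has just its two ring neighbours, N4 and C9. C9 bears a methyl group and stands between N5 and O6. C7 stands between O6 and N4 and carries a carbonyl oxygen outside the ring, an atom with no label of its own.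

Two bonds break and no bond forms between atoms that were unbonded. Cutting C9-O6 and N4-C7 opens the ring and splits it into two fragments. One fragment holds O6, C7 and the carbonyl oxygen. C7-O6 rises to a double bond, which gives C7 two double bonds to oxygen: this is carbon dioxide, `O=C=O`. The other fragment holds N4, N5 and C9, still joined in a chain, with the aryl group and the methyl group at its two ends. In this product, `C[C:9]#[N+:5][N-:4]c1ccccc1OC`, C9-N5 rises to a triple bond, N5 bears a formal positive charge, and N4 bears a formal negative charge.

Counted from the reactant at its lowest located minimum; in this class one molecule passes through the saddle point; all at B3LYP-D3(BJ)/def2-SVP in the gas phase, the geometries and harmonic frequencies too.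

Zero-point energy is what a molecule's vibrations keep at absolute zero; a barrier takes in its change from starting point to saddle point.

This reaction's barrier: 52.2 kcal/mol in electronic energy, 48.9 kcal/mol with zero-point energy; the correction is -3.3 kcal/mol.

Four in five of 83 counted reactions of the class show a correction from -3.6 kcal/mol to -3.0 kcal/mol, median -3.3 kcal/mol.

For a further reaction of the class: its electronic barrier less 3.3 kcal/mol, margin 0.3 kcal/mol: enough in at least four of five counted reactions.

52.2 kcal/mol less 3.3 kcal/mol leaves 48.9 kcal/mol; computed: 48.9 kcal/mol; the gap, 0.0 kcal/mol, lies inside the margin.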